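`[CH:7]#[N+:1][O-:8].C[C:2](C)=[CH2:5]>>C[C:2]1(C)[O:8][N:1]=[CH:7][CH2:5]1`

`Fc1cccc([C:7]#[N+:1][O-:8])c1.C[C:2](C)=[CH2:5]>>C[C:2]1(C)[O:8][N:1]=[C:7](c2cccc(F)c2)[CH2:5]1`

The pair shown is made of two reactions of a single class: from left to right as drawn, a 1,3-dipolar cycloaddition of a nitrile oxide to an alkene each time.

The single change between the two structures is the group on C7: a hydrogen atom in the hydrogen member, a 3-fluorophenyl group in the 3-fluorophenyl member. On the left-hand side of each reaction stand two molecules. One is the nitrile oxide, a chain of C7, N1 and O8 with a triple bond C7-N1, a formal positive charge on N1 and a formal negative charge on O8. The other is the alkene, with a double bond C5-C2, a methylene end at C5 and two methyl groups on C2. On the right-hand side stands one molecule, a neutral five-membered ring of C2, O8, N1, C7 and C5. The right-hand side has two bonds that the left-hand side has not: C7-C5 and O8-C2. No link between labelled atoms is gone; C7-N1 is a double bond on the right-hand side, and C5-C2 drops to a single bond. The changed group sits directly on C7, an atom whose bonds change, on both sides: on the end carbon of the nitrile oxide at the left, on the ring carbon double-bonded to N1 at the right. The fluorine stands on the phenyl ring, at the meta position relative to the carbon joined to C7.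

The structures of reactants and products were optimised once, at B3LYP-D3(BJ)/def2-SVP, and both levels use them; which member has the lower, that is the more negative, reaction energy is said only for differences above 1.0 kcal/mol; both reaction energies are defined alike: the difference between the separate, relaxed molecules of the two sides, with the left-hand side subtracted; what is compared throughout is the electronic reaction energy in the gas phase.

At B3LYP-D3(BJ)/def2-SVP the hydrogen member shows a reaction energy of -45.0 kcal/mol, the 3-fluorophenyl member one of -46.6 kcal/mol: the 3-fluorophenyl member is lower in reaction energy by 1.6 kcal/mol.

At B3LYP-D3(BJ)/def2-TZVP, -41.3 kcal/mol is computed as the reaction energy of the hydrogen member, -41.7 kcal/mol as that of the 3-fluorophenyl member; neither is named as the lower, since 0.4 kcal/mol is too close to call.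

Subtracting the hydrogen member's reaction energy from the 3-fluorophenyl member's gives the energy of a formal exchange: the 3-fluorophenyl member's reaction forwards, the hydrogen member's backwards.

Putting B3LYP-D3(BJ)/def2-TZVP in place of B3LYP-D3(BJ)/def2-SVP shifts the hydrogen member's reaction energy by +3.7 kcal/mol and the 3-fluorophenyl member's by +4.9 kcal/mol; the difference reads -1.6 kcal/mol at B3LYP-D3(BJ)/def2-SVP and -0.4 kcal/mol at B3LYP-D3(BJ)/def2-TZVP and so changes by 1.2 kcal/mol.

In this class, where 865 pairs of 961 reactions are counted, by size, reaction energies shift by 4.4 kcal/mol in the median and differences change by 0.5 kcal/mol; eight in ten differences change by no more than 0.9 kcal/mol; ranking is possible at B3LYP-D3(BJ)/def2-SVP for 624 pairs: at B3LYP-D3(BJ)/def2-TZVP the ranking comes out the same in 541, opposite in none, too close to call in 83; this pair was itself counted.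

On a further pair from this class, estimate the difference at B3LYP-D3(BJ)/def2-TZVP by the one at B3LYP-D3(BJ)/def2-SVP; eight times out of ten the two lie within 0.9 kcal/mol; the ranking is kept in 541 of 624 ranked pairs; one reaction energy alone shifts by 4.4 kcal/mol in the median, at least double the 0.5 kcal/mol of a difference; the counts compare one setting with the other and give no verdict on either level.

Carried over unchanged, this pair's difference would be off by 1.2 kcal/mol, outside the 0.9 kcal/mol allowed; at B3LYP-D3(BJ)/def2-SVP the lower reaction energy belongs to the 3-fluorophenyl member; at B3LYP-D3(BJ)/def2-TZVP the call is too close.

How often such an estimate holds was counted on some computed cases of the class; for further cases it may hold less often.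

B3LYP-D3(BJ)/def2-TZVP puts the reaction energies too high: on the same geometries ωB97M-V/def2-TZVP gives -51.3 kcal/mol for the hydrogen member and -53.1 kcal/mol for the 3-fluorophenyl member. By those values the 3-fluorophenyl member has the lower reaction energy.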